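Take the ring: at the saddle point of `C=[C:4](C)[NH2:1].CC(C)[CH2:9][NH2:3]>>[H]/[N:3]=[CH:9]/C(C)C.C=[CH:4]C.[NH3:1]`, the reacting atoms form a ring of six atoms, running C4, H9, C9, N3, H3, N1 and back to C4.

What has to be known about that ring? Its bonds, to begin with, and the drawn structures supply them. H9 leaves C9 for C4: C9-H9 breaks and H9-C4 forms. H3 leaves N3 for N1: N3-H3 breaks and H3-N1 forms. C4-N1 breaks too, and C9-N3 rises to a double bond. Three molecules come out of the step: `[H]/N=C/C(C)C`, `C=CC` and `N`.

Where was this saddle point located? The saddle point and the minima on both sides were optimised at B3LYP-D3(BJ)/def2-SVP, and each other level here is a single point on those geometries. A sceptic still lacks the energies, and a word on how they are counted. What follows is electronic energy at B3LYP-D3(BJ)/def2-SVP in the gas phase wherever nothing else is named, with each barrier counted from the separated molecules.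

How much does the barrier depend on the level, with the geometries left untouched? There are two other levels to ask. Going from B3LYP-D3(BJ)/def2-SVP to B3LYP/def2-SVP//B3LYP-D3(BJ)/def2-SVP, in electronic energy in the gas phase, raises the barrier, counted from the separated molecules, by 8.2 kcal/mol. For the second single point, going from B3LYP-D3(BJ)/def2-SVP to ωB97M-V/def2-TZVP//B3LYP-D3(BJ)/def2-SVP, in electronic energy in the gas phase, raises the barrier, counted from the separated molecules, by 10.9 kcal/mol.

Those are differences, and a difference says nothing yet about where the barrier stands. What are the barriers themselves? With the saddle point and the minima on both sides kept as optimised at B3LYP-D3(BJ)/def2-SVP, the barrier in electronic energy above the separated molecules in the gas phase comes to 67.6 kcal/mol at B3LYP-D3(BJ)/def2-SVP, 75.8 kcal/mol at B3LYP/def2-SVP and 78.5 kcal/mol at ωB97M-V/def2-TZVP.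

One question remains: what separates the two sides of the reaction, once the molecules are apart and relaxed? The calculation arrives at a 20.9 kcal/mol reaction energy in electronic energy between the separate, relaxed molecules of the two sides at B3LYP-D3(BJ)/def2-SVP in the gas phase. Beside it stands a 17.9 kcal/mol reaction energy in electronic energy between the separate, relaxed molecules of the two sides at B3LYP/def2-SVP//B3LYP-D3(BJ)/def2-SVP in the gas phase. The remaining level brings a 17.5 kcal/mol reaction energy in electronic energy between the separate, relaxed molecules of the two sides at ωB97M-V/def2-TZVP//B3LYP-D3(BJ)/def2-SVP in the gas phase.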